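In `C1[C@@H]2N=[CH:2][O:7][CH2:4][C@H]12>>C1[C@H](N=[CH2:2])[C@@H]1[CH:4]=[O:7]`, C2-H4 forms. C4-H4 breaks, and O7-C2 breaks. A class here gathers steps in which the same bonds change; in this step a carbon-hydrogen bond forms, a carbon-hydrogen bond breaks, a carbon-oxygen bond breaks and a carbon-oxygen single bond becomes a double bond; its fellow members are steps that start from one molecule, from two public data sets, recomputed here. The sorting looks at the changing bonds and at which of them share an atom, at nothing beyond in the molecule; the members hold up to 9 non-hydrogen atoms. The reactant `[CH:2]1=N[C@H]2C[C@H]2[CH2:4][O:7]1` is a bicycle: a six-membered ring holding C2, O7, C4, a nitrogen and two carbons that it shares with a three-membered carbon ring. C2 bears one hydrogen, a double bond to the ring nitrogen and a single bond to O7. C4 is a methylene carbon: it bears H4, a second hydrogen, O7 and one of the shared carbons. The nitrogen stands on the other shared carbon. Both C2 and C4 are bonded to O7, so H4 passes between two neighbours of one oxygen, and C2, O7, C4 and H4 make up the ring of four atoms at the saddle point. C4-O7 rises to a double bond in the same step. The product `[CH2:2]=N[C@H]1C[C@H]1[CH:4]=[O:7]` has lost the six-membered ring: on adjacent cyclopropane carbons it carries an aldehyde group, with C4 bearing one hydrogen, and a methylene imine, with C2 bearing two hydrogens, the former H4 among them. On geometries from B3LYP-D3(BJ)/def2-SVP throughout: electronic energies in the gas phase, with barriers from the minimum at the reactant end of the path. At B3LYP-D3(BJ)/def2-SVP this step's barrier is 89.8 kcal/mol, at ωB97M-V/def2-TZVP 89.4 kcal/mol: a move by -0.4 kcal/mol. Its class, 64 steps computed alike, has a median of +2.5 kcal/mol for that change, with eight of ten from +1.3 kcal/mol to +4.9 kcal/mol: this step lies under the lower end of that span. For a next step computed alike expect the barrier at ωB97M-V/def2-TZVP within 2.4 kcal/mol of its barrier at B3LYP-D3(BJ)/def2-SVP plus the class's median: the sum lay that near in eight of ten or more of the steps counted. If nothing is added, this step's barrier at B3LYP-D3(BJ)/def2-SVP is 0.4 kcal/mol off the one at ωB97M-V/def2-TZVP; the class's median added gives a sum of 92.3 kcal/mol, 2.9 kcal/mol away: outside the allowance; for this one step adding the median widens the miss. This step belongs to the 64 steps counted.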